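`FC(F)(F)O[CH2:6][C:9][Cl:7]`

The two bonds to settle are H6-C6 and H6-C9 in `FC(F)(F)O[CH2:6][C:9][Cl:7]>>FC(F)(F)O/[CH:6]=[CH:9]/[Cl:7]`. H6-C6 breaks and H6-C9 forms. The step drawn here, read from left to right, is a 1,2-shift of hydrogen in a singlet carbene. C6 carries the trifluoromethoxy group through its oxygen and holds a second hydrogen that stays where it is. C9 is the carbene carbon, with only C6 and Cl7 attached. C6-C9 rises to a double bond in the same step, and C9 ends up bearing both Cl7 and the former H6.

A hydrogen has to cross from one carbon to its neighbour, and that leaves several things open. How far has it got at the saddle point? Does one of its two bonds run ahead of the other? Which carbon takes up the electrons? How high is the climb, and where does the step end?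

Start with the distances. The two end structures set the scale, with an H6-C6 distance of 1.11 Å at the reactant end of the path and an H6-C9 distance of 1.09 Å at the product end of the path. For the crossing hydrogen, H6-C6 at the transition state, 1.29 Å, is shorter than H6-C9, 1.37 Å.

Distances alone leave the progress of each bond open. For that question, by bond order is meant the Wiberg bond order in the IAO basis, by charge the IAO charge, at B3LYP-D3(BJ)/def2-SVP. The saddle point shows a bond order of 0.49 for H6-C6 at the transition state and a bond order of 0.41 for H6-C9. H6-C6 has covered 45% of the way to its product bond order, and H6-C9 has covered 42% of the way to its product bond order. At the transition state, H6-C6 and H6-C9 are about equally far along. The two forming and breaking bonds have made 43% of their change in bond order on average at the transition state, and the transition state is central. The path has a single stage. The two neighbouring bonds have their own values, with a bond order of 1.39 for C6-C9 at the transition state and a bond order of 1.09 for C9-Cl7.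

Now the electrons. The carbene carbon C9 has a charge of -0.13 e on C9 at the reactant end of the path and a charge of -0.29 e on C9 at the transition state. Its neighbour C6 has a charge of -0.08 e on C6 at the reactant end of the path and a charge of 0.06 e on C6 at the transition state. The moving atom H6 has a charge of 0.15 e on H6 at the reactant end of the path and a charge of 0.24 e on H6 at the transition state.

That leaves the energy of the crossing. For these figures, the level is ωB97M-V/def2-TZVP//B3LYP-D3(BJ)/def2-SVP in the gas phase and the energies are given in electronic energy, unless something else is named; a barrier is counted from the minimum at the reactant end of the path. The climb to the saddle point comes out as a barrier of 12.2 kcal/mol in electronic energy above the minimum at the reactant end of the path at ωB97M-V/def2-TZVP//B3LYP-D3(BJ)/def2-SVP in the gas phase. The step ends with a reaction energy of -56.2 kcal/mol in electronic energy between the minima at the two ends of the path at ωB97M-V/def2-TZVP//B3LYP-D3(BJ)/def2-SVP in the gas phase.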